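The case starts at the reactant end of the path, with the bonds as drawn on the left of `C/[N+:1]([CH2-:7])=[CH:4]/c1ccc([N+](=O)[O-])cc1.FC(F)[C:9]#[CH:6]>>C[N:1]1[CH2:7][C:9](C(F)F)=[CH:6][C@H:4]1c1ccc([N+](=O)[O-])cc1`. The step drawn here, read from left to right, is a 1,3-dipolar cycloaddition of an azomethine ylide to an alkyne.

In the ylide, N1 carries a formal positive charge and a methyl group. N1 is joined by a double bond to C4, which bears a hydrogen and a nitrophenyl ring, and by a single bond to C7, a methylene end with a formal negative charge. In the alkyne, C9 carries a difluoromethyl group, C6 carries a hydrogen, and C6-C9 is a triple bond. Two bonds form, C4-C6 and C7-C9. C6-C9 is drawn double on the right, and N1-C4 single. The drawn product holds a ring of five atoms. N1 stands in that ring between C4 and C7 and keeps its methyl group, now with no formal charge. C9 keeps the difluoromethyl group, so the drawing places that group next to C7. C4 keeps the nitrophenyl ring and has C6 as its new neighbour. C7 keeps its two hydrogens, and C6 its one. The nitro group on that ring and the fluorine atoms on the difluoromethyl group stand outside the bonds drawn as changing.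

What follows is electronic energy at B3LYP-D3(BJ)/def2-SVP in the gas phase, with each barrier counted from the complex of the two partners, wherever nothing else is named. By bond order is meant the Wiberg bond order in the IAO basis, by charge the IAO charge.

The atoms to look at are C4 and C6, and C7 and C9. The point at 3% of the stretch of the path in which the bonds change has an electronic energy at B3LYP-D3(BJ)/def2-SVP in the gas phase of 3.1 kcal/mol above the complex of the two partners, with 2.74 Å for C4-C6 (bond order 0.07), 2.78 Å for C7-C9 (0.07).

Where does the transition state lie on the path? The transition state lies at 29% of the stretch of the path in which the bonds change. How high does it stand? The calculation gives a 5.2 kcal/mol barrier in electronic energy above the complex of the two partners at B3LYP-D3(BJ)/def2-SVP in the gas phase, with a 4.6 kcal/mol barrier in electronic energy above the complex of the two partners at ωB97M-V/def2-TZVP//B3LYP-D3(BJ)/def2-SVP in the gas phase beside it. How far have the two forming bonds changed in bond order there? The two forming bonds have made 19% of their change in bond order at the transition state, on average: by that measure (under 40% early, over 60% late) it is early; where it lies on the way, in per cent of the stretch, is another measure. In the calculation, the path runs in one stage.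

C6-C9 links the two forming bonds: C6 belongs to one and C9 to the other. C4 and C6, and C7 and C9, are again the atoms to look at. The point at 99% of the stretch of the path in which the bonds change has an electronic energy at B3LYP-D3(BJ)/def2-SVP in the gas phase of 53.9 kcal/mol below the complex of the two partners, with 1.62 Å for C4-C6 (bond order 0.94), 1.55 Å for C7-C9 (0.96). The point at 99% of that stretch is not the path's end: its energy stands 20.9 kcal/mol above the minimum at the product end of the path. For the whole step, the calculation finds a reaction energy that comes to -74.8 kcal/mol in electronic energy between the minima at the two ends of the path at B3LYP-D3(BJ)/def2-SVP in the gas phase.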